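How far along its path does the saddle point of the step `CC[n:9]1[n:8][n:6][c:7](C)[n:4]1>>CC[N-:9][N+:4]#[C:7]C.[N:8]#[N:6]` lie, and where does that place it among the steps of its own class?

The bonds that have to break are C7-N6, between the ring carbon and a ring nitrogen, and N9-N8, between two ring nitrogens. The bonds whose order has to go up are C7-N4 and N8-N6, and the drawn products show each of them as a triple bond. Nothing forms between atoms that were unbonded in the reactant: every pair bonded in the products was already bonded in the ring.

The reactant `CCn1nnc(C)n1`, with its atoms labelled `CC[n:9]1[n:8][n:6][c:7](C)[n:4]1`, is a five-membered ring of four nitrogens and one carbon.

The step drawn here, read from left to right, is a loss of dinitrogen from a 2,5-disubstituted tetrazole to a nitrile imine.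

Walking round the ring from the substituted nitrogen, N9 is bonded to N8, N8 to N6, N6 to C7, C7 to N4, and N4 back to N9. N9 carries an ethyl group and C7 carries a methyl group. N8, N6 and N4 carry no substituent, so all the groups of the molecule sit on two ring atoms, and these two are both neighbours of N4.

Cutting C7-N6 and N9-N8 takes the adjacent pair N8 and N6 out of the ring as a unit. That pair leaves as `[N:8]#[N:6]`, in which N8-N6 rises to a triple bond. What remains is the open chain of C7, N4 and N9, the nitrile imine `CC#[N+][N-]CC`, labelled `CC[N-:9][N+:4]#[C:7]C`. In it C7-N4 rises to a triple bond, N4 bears a formal positive charge, and N9 bears a formal negative charge. The two formal charges cancel, and neither product has a ring.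

Atom by atom, C7 has N6, N4 and the methyl group as neighbours in the reactant, and N4 and the methyl group in the product. N9 has N8, N4 and the ethyl group in the reactant, and N4 and the ethyl group in the product. N4 keeps both its neighbours, C7 and N9. The ethyl and methyl groups stay as drawn throughout.

The position of the saddle point is read from the two breaking bonds, C7-N6 and N9-N8, on a path traced from that point down to the reactant tetrazole at one end and to the pair of products at the other.

How far a bond has come means the share that it has made of its change in Wiberg bond order between the path's two ends; energies are electronic, at B3LYP-D3(BJ)/def2-SVP, in the gas phase, counted from the minimum at the reactant end of the path.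

44.7 kcal/mol up to the saddle point, +25.6 kcal/mol from end to end of the path.

The saddle point in numbers: C7-N6 1.83 Å (bond order 0.51) and N9-N8 2.13 Å (bond order 0.35).

68%: so far, on the mean, the two breaking bonds have come at the saddle point; over 74 steps of the class, computed alike, the median is 68%, and the middle eight tenths run from 67% to 71%: this step lies at that median.

Of these steps the half with a reaction energy of +20.4 kcal/mol or under has its saddle points at a median of 68%, the other half at 69%: within a point of each other: in this class the two halves do not part; this step is of the more uphill half.

Three classes, computed alike and ordered by their median reaction energies, each with that median and, behind it, the median of how far the bonds have come at its saddle points: 57 steps of the kind a 1,3-dipolar cycloaddition of an azomethine imine to an alkyne: -58.7 kcal/mol, 24%; 165 steps of the kind a hetero-Diels-Alder reaction of a heterodiene with an alkene: -29.0 kcal/mol, 35%; this step's own class, 74 steps: +20.4 kcal/mol, 68%.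

A next step of this step's class has 3 points to allow for around the class's median: eight of ten or more of its steps keep within that.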